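Start with what the drawings show. The three-atom partner `[N-:3]=[N+:6]=[O:2]` is a chain with N6 in the middle, carrying the formal positive charge, O2 at one end and N3, with the formal negative charge, at the other. The alkene partner `CC(C)OC(=O)[CH:4]=[CH2:5]` has an isopropyl ester group attached directly to C4, while C5 is a plain methylene end with nothing on it but hydrogen. The product `CC(C)OC(=O)[C@H:4]1[O:2][N:6]=[N:3][CH2:5]1` is a five-membered ring holding O2, N6, N3, C5 and C4, and the ester group still hangs on C4.

Comparing the two sides gives the list of changes. O2-C4 forms, which puts the oxygen on the carbon next to the ester. N3-C5 forms, which puts the terminal nitrogen on the methylene end. C4-C5 drops to a single bond, and so does O2-N6. In the transition state the reacting atoms form a ring of five atoms, and the acrylate is s-cis there.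

That leaves the things a drawing does not tell. Where along the path does the transition state lie? How long are the two new bonds there, and how much bond is in each? How high is the climb? And does the bond making happen in one go or in separate episodes?

Two conventions are needed to follow the path. On the bonding side, by bond order is meant the Wiberg bond order in the IAO basis, by charge the IAO charge. On the energy side, unless something else is named, an energy here is an electronic energy at B3LYP-D3(BJ)/def2-SVP in the gas phase, and a barrier is counted from the complex of the two partners.

The place to look is the top of the profile, with an eye on the two gaps between the partners, the one at the ester-bearing carbon and the one at the methylene end. In the calculation, 48% into the stretch of the path in which the bonds change, the electronic energy at B3LYP-D3(BJ)/def2-SVP in the gas phase stands at 28.0 kcal/mol above the complex of the two partners; O2-C4 is 2.11 Å long (bond order 0.32), N3-C5 is 1.92 Å long (0.50). As for its location, the transition state comes at 48% of the stretch of the path in which the bonds change, and judged by how far the bond changes have come, the transition state is central.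

For each new bond there is also a midpoint of its own change to note: N3-C5 is half changed at 48% of the stretch of the path in which the bonds change, and O2-C4 is half changed at 61% of that stretch. On the question of episodes, along the path the bonds change in one stage.

The height of the climb is what decides whether this ring closure is worth attempting. The path's own level yields a barrier in electronic energy above the complex of the two partners at B3LYP-D3(BJ)/def2-SVP in the gas phase that comes to 28.0 kcal/mol. A single-point check on the same geometries returns a barrier in electronic energy above the complex of the two partners at ωB97M-V/def2-TZVP//B3LYP-D3(BJ)/def2-SVP in the gas phase that comes to 31.8 kcal/mol.

What remains is the product end, where the thing to inspect is how the ring's two new links stand and what energy is left: 96% into the stretch of the path in which the bonds change, the electronic energy at B3LYP-D3(BJ)/def2-SVP in the gas phase stands at 5.7 kcal/mol above the complex of the two partners; O2-C4 is 1.60 Å long (bond order 0.82), N3-C5 is 1.51 Å long (0.95).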